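`C[NH:2][C@@H:5](N)[NH:3][C:6]#N`

N2-C6 has to form, N3-C6 has to break and C5-N2 has to break. You meet these bonds in this reaction: `C[NH:2][C@@H:5](N)[NH:3][C:6]#N>>[H]/[N:3]=[CH:5]/N.C[NH:2][C:6]#N`. Sorted by what happens to the bonds, this step stands with steps that start from one molecule, from a public data set, recomputed alike, in which likewise a carbon-nitrogen bond forms, two carbon-nitrogen bonds break and a carbon-nitrogen single bond becomes a double bond. The sorting looks at the changing bonds and at which of them share an atom, at nothing beyond in the molecule; the members hold up to 10 non-hydrogen atoms.

What do you have at the start? You have one open-chain molecule built round C5, a stereocentre that bears a hydrogen, an amino group, N2 and N3. N2 carries a methyl group and a hydrogen. N3 carries a hydrogen and the cyano group, whose carbon C6 is triple-bonded to a terminal nitrogen. Where does that cyano group have to end up? You can read it off the labels: N2-C6 forms and N3-C6 breaks, and the cyano group has changed nitrogens. And what happens at C5? C5-N2 breaks, and C5-N3 rises to a double bond. The four reacting atoms are N2, C5, N3 and C6, and at the saddle point they form a ring of four atoms. What do you get out of it? You get two molecules. One is formamidine, where C5 now bears a double bond to N3 beside its hydrogen and amino group. The other is methylcyanamide, where N2 now bears the cyano group.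

Barriers from the minimum at the reactant end of the path, in electronic energy, in the gas phase, on geometries optimised at B3LYP-D3(BJ)/def2-SVP. This step's barrier reads 57.8 kcal/mol at B3LYP/def2-SVP and 57.5 kcal/mol at B3LYP-D3(BJ)/def2-SVP, a move by -0.3 kcal/mol. Its class, 162 steps computed alike, has a median of -0.7 kcal/mol for that change, with eight of ten from -1.6 kcal/mol to +0.2 kcal/mol: this step lies inside that span. Here the allowance outweighs the class's median move, -0.7 kcal/mol; take the barrier at B3LYP/def2-SVP of a next step computed alike and add the median of its class; the barrier at B3LYP-D3(BJ)/def2-SVP should lie within 0.9 kcal/mol of that: it held in eight of ten or more of these steps. With nothing added this step's barriers at B3LYP/def2-SVP and at B3LYP-D3(BJ)/def2-SVP lie 0.3 kcal/mol apart; adding the median gives 57.1 kcal/mol and leaves 0.4 kcal/mol: within the allowance; on this step the median added makes the miss larger, not smaller. This step belongs to the 162 steps counted.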